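`[CH2:1]=[CH2:3].C[CH2:6][CH2:4]N`

Six atoms, C1, C3, H4, C4, C6 and H6, form the ring of the reacting atoms at the saddle point of this step: `[CH2:1]=[CH2:3].C[CH2:6][CH2:4]N>>[CH3:3][CH3:1].C/[CH:6]=[CH:4]/N`. Two carbon-hydrogen bonds form, two carbon-hydrogen bonds break, a carbon-carbon single bond becomes a double bond and a carbon-carbon double bond becomes a single bond: this pattern the step shares with the other members of its class, steps that start from two molecules, all from a public data set, all recomputed at one level. The class takes in which changing bonds share an atom and leaves out all else in a structure; in size the members go up to 10 non-hydrogen atoms. The two molecules are ethene and propylamine. In ethene, C1 and C3 are the two carbons of the double bond, and each bears two hydrogens and no other substituent. In the amine, C4 carries the amino group, H4 and a second hydrogen, and is joined to C6. C6 carries H6, a second hydrogen and a methyl group. Both hydrogens that change partner come from the amine, one from each of two adjacent carbons, and both end on ethene. The C4-H4 bond breaks and the C3-H4 bond forms. The C6-H6 bond breaks and the C1-H6 bond forms. C4-C6 rises to a double bond, and C3-C1 drops to a single bond. The products are ethane, with a new hydrogen on each of its carbons, and an unsaturated amine, drawn with the amino group on C4 and the methyl group on C6 trans across the new double bond. In this class two molecules meet at the saddle point; level, geometries and harmonic frequencies: B3LYP-D3(BJ)/def2-SVP, gas phase; both barriers count from the separated molecules. At absolute zero the vibrations still hold energy, the zero-point energy; its change up to the saddle point corrects the electronic barrier. The electronic barrier of this step, 39.3 kcal/mol, becomes 35.7 kcal/mol with zero-point energy: the correction amounts to -3.6 kcal/mol. Over 74 counted steps of the class: a median correction of -3.3 kcal/mol, -4.0 kcal/mol to -2.7 kcal/mol for four in five; this step's correction lies inside that range. The rule to carry over: electronic barrier less 3.3 kcal/mol gives the barrier with zero-point energy, within 0.7 kcal/mol for at least four in five counted steps. Here: 39.3 kcal/mol less 3.3 kcal/mol leaves 36.0 kcal/mol, against 35.7 kcal/mol computed: 0.3 kcal/mol apart, inside the margin. This step's electronic barrier is better taken from ωB97M-V/def2-TZVP, which on the same geometries gives 48.5 kcal/mol.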